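The forecaster could see the structures, the bonds that change, the level and the medium. It could see no number of the calculation. I start from that same position, with the drawing alone: `COC(=O)[C:7](/[CH:4]=[CH:6]/C1CC1)=[N+:2]=[N-:9]>>COC(=O)[C:7]1=[CH:4][C@@H:6](C2CC2)[N:9]=[N:2]1`.

As drawn, from left to right, this step is a 1,5-electrocyclisation of a vinyldiazo compound to a 3H-pyrazole.

I read the atoms one at a time. C7 carries the ester group and is bonded to N2, and N2 is bonded to the terminal N9. C7 is also bonded to C4, and C4 is double-bonded to C6. C6 bears the cyclopropyl group. One new bond is drawn: C6-N9 forms, and that closes the ring. The product `COC(=O)[C:7]1=[CH:4][C@@H:6](C2CC2)[N:9]=[N:2]1` holds a five-membered ring. In the drawing, C4-C7 rises to a double bond, and C6-C4 and C7-N2 each drop to a single bond. That settles what the structures say, so I move to what the forecaster made of them.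

The forecaster judged this ring closure to be facile. The forecaster reasoned that the conjugated framework would have to twist for N9 to reach C6. It expected that twist to add to the barrier, and it thought the cyclopropyl group would slightly hinder the approach. The forecaster expected a clearly exergonic step. It expected the forming C6-N9 bond to be still long at the transition state. The forecaster concluded that the geometry would look like a twisted reactant more than the closed ring, and it called the transition state early. From these points the forecaster estimated a barrier and a forming distance.

Now I turn to the calculation. Three questions remain: how high, how long, how far along. I begin with the shape of the path. The path runs in one stage, and the saddle point carries a single imaginary frequency of 395i cm-1.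

Energy comes next, and I fix the convention before any number: energies are given in free energy (harmonic, 1 M) at ωB97M-V/def2-TZVP//B3LYP-D3(BJ)/def2-SVP in the gas phase, unless something else is named, and a barrier is counted from the minimum at the reactant end of the path. For this ring closure the calculation gives a barrier in free energy (harmonic, 1 M) above the minimum at the reactant end of the path at ωB97M-V/def2-TZVP//B3LYP-D3(BJ)/def2-SVP in the gas phase that comes to 28.0 kcal/mol. The blind forecast of 23.0 kcal/mol for the barrier in free energy (harmonic, 1 M) above the minimum at the reactant end of the path at ωB97M-V/def2-TZVP//B3LYP-D3(BJ)/def2-SVP in the gas phase lies 5.0 kcal/mol under the calculated value. Across the whole step the computed result is a reaction energy of -3.7 kcal/mol in free energy (harmonic, 1 M) between the minima at the two ends of the path at ωB97M-V/def2-TZVP//B3LYP-D3(BJ)/def2-SVP in the gas phase.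

Now the new bond. I take the finished ring as my yardstick and then go back to the saddle point. The optimised structures have a C6-N9 distance of 1.48 Å at the product end of the path and a C6-N9 distance of 2.15 Å at the transition state. The forecast of 2.25 Å for C6-N9 is 0.10 Å longer than the calculated value and counts as a hit.

That leaves the electrons and the bond orders. One convention applies to both: the charges are IAO charges and the bond orders are of Wiberg's kind, in the IAO basis, at B3LYP-D3(BJ)/def2-SVP. I look at the two atoms of the new bond and set the reactant beside the saddle point. For the carbon end I note -0.15 e on C6 at the reactant end of the path and -0.15 e on C6 at the transition state. For the nitrogen end I note -0.07 e on N9 at the reactant end of the path and -0.10 e on N9 at the transition state.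

Next I check the bonds themselves. The new bond shows a C6-N9 bond order of 0.46. C6-N9 stands at 43% of its change in bond order. Around the ring, the saddle point has a C4-C7 bond order of 1.42, a C6-C4 bond order of 1.38 and an N2-N9 bond order of 2.10.

So what kind of transition state is this? The blind forecast that the transition state would be early does not hold: this is a central transition state.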